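The question is which bonds change in the step `O=[S@:1](c1ccccc1)[O:4][CH2:6][C:7](c1ccoc1)=[CH2:3]>>O=[S:1](c1ccccc1)([CH2:3][C:7](c1ccoc1)=[CH2:6])=[O:4]`, how far its barrier depends on the kind of calculation, and what allowance a next step of its class needs. Sulfur S1 of the reactant carries a phenyl ring, a terminal oxygen and O4, and it is a stereocentre as drawn. O4 links S1 to the methylene carbon C6. C6 is attached to C7, an alkene carbon that also bears a furan ring, joined through a ring carbon beta to the furan oxygen. The double bond of C7 runs to C3, a terminal methylene carbon. Neither molecule has a formal charge as drawn, and the two are isomers.

As drawn, from left to right, this step is a [2,3] rearrangement of an allyl sulfinate to an allyl sulfone.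

The new bond is C3-S1, between the terminal methylene carbon and sulfur. C6-O4 breaks in the same step, which parts the oxygen from its methylene carbon. C3-C7 drops to a single bond, and C7-C6 rises to a double bond. O4-S1 gains double-bond character. At the saddle point the reacting atoms S1, O4, C6, C7 and C3 form a ring of five atoms. The product has a sulfone sulfur: S1 carries the phenyl ring, two terminal oxygens and C3, and it is no stereocentre. C6 is the new terminal methylene carbon on C7.

Electronic energies in the gas phase, barriers from the reactant at its lowest located minimum; both levels on geometries from B3LYP-D3(BJ)/def2-SVP. 38.3 kcal/mol at B3LYP-D3(BJ)/def2-SVP, 39.8 kcal/mol at ωB97M-V/def2-TZVP: this step's barrier moves by +1.5 kcal/mol between the two. The 98 steps of its class computed alike show +0.7 kcal/mol in the median for that change, eight of ten between -0.7 kcal/mol and +1.6 kcal/mol: this step lies inside that span. The steps scatter around the class's median move, +0.7 kcal/mol, by more than its size, so mind the allowance first; for a next step computed alike, put the ωB97M-V/def2-TZVP barrier at the B3LYP-D3(BJ)/def2-SVP barrier plus the class's median, allowance 1.4 kcal/mol: the sum lay that near in eight of ten or more of the steps counted. This step's own two misses: 1.5 kcal/mol with nothing added, 0.8 kcal/mol with the median added (39.0 kcal/mol against 39.8 kcal/mol); the second is within the allowance. This step is not among the 98 steps counted.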